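`O=[CH:7][N:2]1C[CH:4](O)C1`

Two bonds carry this step. C4-H4 breaks and N2-H4 forms, so one hydrogen leaves a ring carbon and ends on the ring nitrogen. The reactant is `O=[CH:7][N:2]1C[CH:4](O)C1`, a four-membered ring in which N2 bears the formyl carbon C7 and C4 bears a hydroxyl group and H4. The product is `O=[CH:7][NH+:2]1C[C-:4](O)C1`, drawn with a positive charge on N2 and a negative charge on C4.

N2 and C4 stand opposite each other in the ring, each joined to both methylene carbons. H4 crosses the ring from one to the other. The reacting atoms of the transition state close a ring of four atoms.

Three questions are open. How high is the energy at the top of the path? Where on the path does the top lie? Does the hydrogen let go of carbon and take hold of nitrogen in one motion, or in two?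

Some conventions come before any value. For the energies, what follows is electronic energy at B3LYP-D3(BJ)/def2-SVP in the gas phase wherever nothing else is named, with each barrier counted from the minimum at the reactant end of the path. For the bonds, bond orders are Wiberg bond orders in the IAO basis.

The place to look near the reactant end is H4 itself, with its distance to the carbon it leaves and to the nitrogen it seeks. At this level of theory, 7% into the stretch of the path in which the bonds change, the energy at B3LYP-D3(BJ)/def2-SVP stands at 44.5 kcal/mol; N2-H4 is 1.72 Å long (bond order 0.05), C4-H4 is 1.25 Å long (0.83).

What to watch next is the same pair of distances at the top of the path, and the bond order that each partner holds on the hydrogen there. Where is that top? The calculation finds that the transition state comes at 46% of the stretch of the path in which the bonds change. At this level, 46% into the stretch of the path in which the bonds change, the energy at B3LYP-D3(BJ)/def2-SVP stands at 90.2 kcal/mol; N2-H4 is 1.15 Å long (bond order 0.59), C4-H4 is 1.79 Å long (0.25).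

How high is the climb, then, and does a second level of theory give another value? The path's own level gives a 90.2 kcal/mol barrier in electronic energy above the minimum at the reactant end of the path at B3LYP-D3(BJ)/def2-SVP in the gas phase, and single-point energies on the same geometries give a 90.2 kcal/mol barrier in electronic energy above the minimum at the reactant end of the path at ωB97M-V/def2-TZVP//B3LYP-D3(BJ)/def2-SVP in the gas phase.

The question of one motion or two remains. It concerns the hydrogen's two partners, the carbon that gives it up and the nitrogen that receives it. By the bond orders that the calculation gives, along the path C4-H4 and N2-H4 change together.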